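`O=[C:9]=[CH:4]F.N#Cc1cccc([CH:8]=[O:1])c1>>N#Cc1cccc([C@H:8]2[C@@H:4](F)[C:9](=O)[O:1]2)c1`

`C[CH:4]=[C:9]=O.N#Cc1cccc([CH:8]=[O:1])c1>>C[C@H:4]1[C:9](=O)[O:1][C@H:8]1c1cccc(C#N)c1`

Read from left to right, both reactions drawn here are of one class: each is a [2+2] cycloaddition of a ketene with a carbonyl compound to a beta-lactone.

The single change between the two structures is the group on C4: the fluoro member carries a fluorine atom there, and the methyl member carries a methyl group. In each ketene, C4 also bears one hydrogen and is double-bonded to C9, and C9 is double-bonded to an outer oxygen atom. The partner in both members is one aromatic aldehyde: a benzene ring with the aldehyde carbon C8, double-bonded to O1, and a cyano group meta to it.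

Two bonds form in both reactions. C4-C8 joins the end carbon of the ketene to the aldehyde carbon, and C9-O1 joins the central carbon of the ketene to the aldehyde oxygen. No bond breaks. C4-C9 drops to a single bond, and C8-O1 drops to a single bond. C4, the atom holding the changed group, is itself an atom that gains a bond.

Each product is a beta-lactone, a four-membered ring of three carbons and one oxygen. The ring runs from C8 to C4 to C9 to O1 and back to C8. C9 keeps its outer oxygen as a carbonyl group, C4 keeps its fluorine atom or methyl group, and C8 holds the aromatic ring with its cyano group.

One set of geometries, from B3LYP-D3(BJ)/def2-SVP, serves both levels; every barrier below is an electronic energy in the gas phase; gaps of 1.0 kcal/mol or less are left uncalled; both members' barriers are counted from the separated molecules.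

At M06-2X/def2-TZVP the calculation gives 13.5 kcal/mol for the fluoro member and 24.3 kcal/mol for the methyl member; between the two lies a gap of 10.8 kcal/mol, the fluoro member being the lower.

At ωB97M-V/def2-TZVP, the fluoro member has a barrier of 13.1 kcal/mol and the methyl member one of 24.0 kcal/mol, a gap of 10.9 kcal/mol with the fluoro member as the lower.

From M06-2X/def2-TZVP to ωB97M-V/def2-TZVP the fluoro member's barrier moves by -0.4 kcal/mol and the methyl member's by -0.3 kcal/mol; the gap between the two, counted as the methyl member's barrier less the fluoro member's, changes from +10.8 kcal/mol to +10.9 kcal/mol, by 0.1 kcal/mol.

Taking the counted pairs of the class together, 461 pairs of 357 reactions, the same change of level moves a barrier by 1.0 kcal/mol in the median and a pair's gap by 0.2 kcal/mol, sizes without sign; eight of ten gaps move by 0.6 kcal/mol or less; where the gap is called at M06-2X/def2-TZVP, in 335 pairs, the order holds at ωB97M-V/def2-TZVP in 322, turns in none and is too close to call in 13; the count takes in this pair too.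

If a further pair of this class is in question, the gap at M06-2X/def2-TZVP carries over to ωB97M-V/def2-TZVP as it is, within 0.6 kcal/mol in eight cases of ten; against a gap's 0.2 kcal/mol, a barrier's own median move is 1.0 kcal/mol: twice as much or more; these numbers are on the change of level alone, not on how true either level is.

The gap of this pair moves by 0.1 kcal/mol, which lies within the 0.6 kcal/mol that covers eight cases of ten; and the order stands: the lower barrier is the fluoro member's at M06-2X/def2-TZVP and at ωB97M-V/def2-TZVP.

How often such an estimate holds was counted on some computed cases of the class; for further cases it may hold less often.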